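How high is the barrier of this step, and which of its many numbers is the barrier?

Let us take it slowly, and look first at the drawing, `c1cc[n:8]cc1.C[CH2:2][Br:7]>>C[CH2:2][n+:8]1ccccc1.[Br-:7]`, and at what stands on the reacting atoms. C2 carries a methyl group and Br7. N8 is a ring atom with two ring carbons beside it and no hydrogen. The ring has six atoms, five of them carbon. The bond N8-C2 forms and the bond C2-Br7 breaks. Two neutral molecules go in, and a cation with its formal charge on N8 and a bromide anion come out.

As drawn, from left to right, this step is a Menshutkin-type alkylation of an azine at nitrogen by an alkyl halide.

Before any calculation, a forecaster looked at these structures. The forecaster reasoned that the lone pair on N8 was available but that the nitrogen was only a moderate nucleophile. It expected the methyl group to hinder the backside approach to C2 only mildly. The forecaster thought bromide a good leaving group. The forecaster concluded that the step should be slow but feasible. It reasoned that the methyl group on C2 should add to the barrier. At the product end, the forecaster argued that solvation of the ions should offset the cost of separating them. It reasoned that the new carbon-nitrogen bond and the stabilised pyridinium ring should make the step exothermic.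

Now to your question. What follows is electronic energy at ωB97M-V/def2-TZVP on geometries from B3LYP-D3(BJ)/ma-def2-SVP (with p functions on hydrogen) in a conductor-like polarizable continuum model of acetonitrile wherever nothing else is named, with each barrier counted from the separated molecules; the geometries were optimised in that medium too.

On that footing the calculation finds a 16.8 kcal/mol barrier in electronic energy above the separated molecules at ωB97M-V/def2-TZVP//B3LYP-D3(BJ)/ma-def2-SVP (with p functions on hydrogen) in a conductor-like polarizable continuum model of acetonitrile.

The blind forecast of 23.0 kcal/mol for the barrier in electronic energy above the separated molecules at ωB97M-V/def2-TZVP//B3LYP-D3(BJ)/ma-def2-SVP (with p functions on hydrogen) in a conductor-like polarizable continuum model of acetonitrile came out 6.2 kcal/mol too high.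

Now keep the same saddle point in view and change the kind of energy. Next in line stands a 17.1 kcal/mol barrier in electronic energy with zero-point energy above the separated molecules at ωB97M-V/def2-TZVP//B3LYP-D3(BJ)/ma-def2-SVP (with p functions on hydrogen) in a conductor-like polarizable continuum model of acetonitrile. After it comes a 17.4 kcal/mol barrier in enthalpy above the separated molecules at ωB97M-V/def2-TZVP//B3LYP-D3(BJ)/ma-def2-SVP (with p functions on hydrogen) in a conductor-like polarizable continuum model of acetonitrile. Free energy enters with a 26.5 kcal/mol barrier in free energy (harmonic, 1 atm) above the separated molecules at ωB97M-V/def2-TZVP//B3LYP-D3(BJ)/ma-def2-SVP (with p functions on hydrogen) in a conductor-like polarizable continuum model of acetonitrile.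

The treatment of low modes after Grimme gives each vibration an entropy between that of a harmonic oscillator and that of a free rotor, closer to the rotor the softer the vibration, while zero-point energy and enthalpy stay harmonic.

With that treatment the ladder reaches a 27.9 kcal/mol barrier in free energy (low modes after Grimme, 1 atm) above the separated molecules at ωB97M-V/def2-TZVP//B3LYP-D3(BJ)/ma-def2-SVP (with p functions on hydrogen) in a conductor-like polarizable continuum model of acetonitrile. The standard state is the remaining choice, and the harmonic treatment then gives a 24.6 kcal/mol barrier in free energy (harmonic, 1 M) above the separated molecules at ωB97M-V/def2-TZVP//B3LYP-D3(BJ)/ma-def2-SVP (with p functions on hydrogen) in a conductor-like polarizable continuum model of acetonitrile. Under the treatment after Grimme, the same choice leads to a 26.0 kcal/mol barrier in free energy (low modes after Grimme, 1 M) above the separated molecules at ωB97M-V/def2-TZVP//B3LYP-D3(BJ)/ma-def2-SVP (with p functions on hydrogen) in a conductor-like polarizable continuum model of acetonitrile.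

You can also leave the geometries alone and vary the method. With the saddle point and the minima on both sides kept as optimised at B3LYP-D3(BJ)/ma-def2-SVP (with p functions on hydrogen), the barrier in electronic energy above the separated molecules in a conductor-like polarizable continuum model of acetonitrile comes to 11.4 kcal/mol at B3LYP-D3(BJ)/ma-def2-SVP (with p functions on hydrogen), 12.3 kcal/mol at B3LYP-D3(BJ)/def2-TZVP, 17.3 kcal/mol at ωB97X-D/def2-TZVP and 16.8 kcal/mol at ωB97M-V/def2-TZVP.

One last comparison remains. Going from the gas phase to a conductor-like polarizable continuum model of dichloromethane at B3LYP-D3(BJ)/ma-def2-SVP (with p functions on hydrogen), both on the geometries optimised in a conductor-like polarizable continuum model of acetonitrile, in electronic energy, lowers the barrier, counted from the separated molecules, by 6.4 kcal/mol. Next, going from the gas phase to a conductor-like polarizable continuum model of acetonitrile at B3LYP-D3(BJ)/ma-def2-SVP (with p functions on hydrogen), both on the geometries optimised in a conductor-like polarizable continuum model of acetonitrile, in electronic energy, lowers the barrier, counted from the separated molecules, by 7.3 kcal/mol. Finally, going from the gas phase to a conductor-like polarizable continuum model of water at B3LYP-D3(BJ)/ma-def2-SVP (with p functions on hydrogen), both on the geometries optimised in a conductor-like polarizable continuum model of acetonitrile, in electronic energy, lowers the barrier, counted from the separated molecules, by 7.4 kcal/mol.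

That leaves the place where the step leads. The path ends with a -22.7 kcal/mol reaction energy in electronic energy between the minima at the two ends of the path at ωB97M-V/def2-TZVP//B3LYP-D3(BJ)/ma-def2-SVP (with p functions on hydrogen) in a conductor-like polarizable continuum model of acetonitrile. The geometry's own method has a -26.7 kcal/mol reaction energy in electronic energy between the minima at the two ends of the path at B3LYP-D3(BJ)/ma-def2-SVP (with p functions on hydrogen) in a conductor-like polarizable continuum model of acetonitrile. The two sides also show a -18.7 kcal/mol reaction energy in electronic energy between the separate, relaxed molecules of the two sides at ωB97M-V/def2-TZVP//B3LYP-D3(BJ)/ma-def2-SVP (with p functions on hydrogen) in a conductor-like polarizable continuum model of acetonitrile. As for the balance between the two sides, the blind forecast of -8.0 kcal/mol for the reaction energy in electronic energy between the separate, relaxed molecules of the two sides at ωB97M-V/def2-TZVP//B3LYP-D3(BJ)/ma-def2-SVP (with p functions on hydrogen) in a conductor-like polarizable continuum model of acetonitrile came out 10.7 kcal/mol too high.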